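`O[CH:9]1[NH:8][CH:2]2C[CH:1]1[CH:5]=[CH:6]2`

The bonds that change in this step lie among six labelled atoms, C1, C5, C6, C2, N8 and C9, and at the saddle point the reacting atoms form a ring of six atoms. The starting material `O[CH:9]1[NH:8][CH:2]2C[CH:1]1[CH:5]=[CH:6]2` is a bicyclic amine. C1 and C2 are its bridgeheads, joined three ways: by an unlabelled methylene group, by the C5-C6 double bond, and by the two-atom bridge made of N8 and C9. C9 carries the hydroxyl group and N8 carries a hydrogen.

Reading forward from that skeleton, the two-atom bridge is held by two single bonds, one at each bridgehead. In this step C9-C1 breaks and C2-N8 breaks. The carbon ring that is left then redistributes its unsaturation: C1-C5 rises to a double bond, C6-C5 drops to a single bond, and C2-C6 rises to a double bond. In the departing fragment C9-N8 rises to a double bond. The products are the five-membered diene `C1=CCC=C1` and the small imine fragment `[H]/[N:8]=[CH:9]\O`, which keeps the hydroxyl group on C9. Written whole, the step is `O[CH:9]1[NH:8][CH:2]2C[CH:1]1[CH:5]=[CH:6]2>>[H]/[N:8]=[CH:9]\O.C1[CH:2]=[CH:6][CH:5]=[CH:1]1`.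

The saddle point and the minima on both sides of it were optimised at B3LYP-D3(BJ)/def2-SVP, and every other level enters as a single point on those geometries. Two questions are open. By how much does the barrier move when the level is changed? And what does the barrier come to at each level?

A convention is needed before any energy is quoted: barriers are counted from the minimum at the reactant end of the path; unless something else is named they are given in electronic energy, in the gas phase, at B3LYP-D3(BJ)/def2-SVP.

The shifts come ahead of the barriers, and the levels are taken one functional after another. As the calculation gives it, in electronic energy in the gas phase, the change from B3LYP-D3(BJ)/def2-SVP to B3LYP/def2-SVP//B3LYP-D3(BJ)/def2-SVP moves the barrier, counted from the minimum at the reactant end of the path, by 0.5 kcal/mol, which counts as about the same. For the next level, in electronic energy in the gas phase, the change from B3LYP-D3(BJ)/def2-SVP to M06-2X/def2-TZVP//B3LYP-D3(BJ)/def2-SVP raises the barrier, counted from the minimum at the reactant end of the path, by 5.3 kcal/mol. For the remaining level, in electronic energy in the gas phase, the change from B3LYP-D3(BJ)/def2-SVP to ωB97M-V/def2-TZVP//B3LYP-D3(BJ)/def2-SVP raises the barrier, counted from the minimum at the reactant end of the path, by 7.3 kcal/mol. These statements concern this one saddle point and these levels only, and they carry no ranking of the levels against each other.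

The barriers themselves come in the same order. At the geometry's own level the calculation gives a barrier of 32.9 kcal/mol in electronic energy above the minimum at the reactant end of the path at B3LYP-D3(BJ)/def2-SVP in the gas phase. Next it gives a barrier of 33.4 kcal/mol in electronic energy above the minimum at the reactant end of the path at B3LYP/def2-SVP//B3LYP-D3(BJ)/def2-SVP in the gas phase. Then comes a barrier of 38.2 kcal/mol in electronic energy above the minimum at the reactant end of the path at M06-2X/def2-TZVP//B3LYP-D3(BJ)/def2-SVP in the gas phase. The series closes with a barrier of 40.2 kcal/mol in electronic energy above the minimum at the reactant end of the path at ωB97M-V/def2-TZVP//B3LYP-D3(BJ)/def2-SVP in the gas phase.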